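I start with the bonds. In `Br[C:4]#[N+:6][O-:5].FC(F)(F)/[N:7]=[CH:9]/c1ccccc1>>FC(F)(F)[N:7]1[C:4](Br)=[N:6][O:5][C@H:9]1c1ccccc1` two new bonds have to form: C4-N7 and O5-C9. N7-C9 drops to a single bond. C4-N6 is drawn triple on one side of the arrow and double on the other. No bond breaks outright. The product `FC(F)(F)N1C(Br)=NO[C@H]1c1ccccc1` holds a five-membered ring.

That was the bromo member. The vinyl member is `C=C[C:4]#[N+:6][O-:5].FC(F)(F)/[N:7]=[CH:9]/c1ccccc1>>C=C[C:4]1=[N:6][O:5][C@H:9](c2ccccc2)[N:7]1C(F)(F)F`. One group differs, the group on C4. C4 is a reacting atom: it takes on the new bond C4-N7. The change sits directly on an atom that makes a bond. Neither O5 nor C9 carries the group.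

What does this change do to the barrier? Does C4-N7 respond at the transition state? And O5-C9? I take the barrier now, and I need an energy scale for it. Barriers are counted from the separated molecules; unless something else is named they are given in electronic energy, in the gas phase, at ωB97M-V/def2-TZVP//B3LYP-D3(BJ)/def2-SVP. In the calculation, going from the vinyl member to the bromo member lowers the barrier in electronic energy above the separated molecules at ωB97M-V/def2-TZVP//B3LYP-D3(BJ)/def2-SVP in the gas phase by 1.5 kcal/mol, from 11.1 kcal/mol to 9.6 kcal/mol.

Now the transition states, one member at a time. I go to the bond on the changed carbon, C4-N7, and take O5-C9 with it. The bromo member has 2.05 Å for C4-N7 and 2.31 Å for O5-C9 at the transition state of the bromo member. The vinyl member has 2.02 Å for C4-N7 and 2.27 Å for O5-C9 at the transition state of the vinyl member.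

Bond orders come next. The bond orders are of Wiberg's kind, in the IAO basis, at B3LYP-D3(BJ)/def2-SVP. The two members are about the same in the C4-N7 distance, the share of its change in bond order that C4-N7 has made and the share of its change in bond order that O5-C9 has made, all at the transition state. That is my finding for C4-N7.

I move on to O5-C9, the bond whose atoms do not carry the group. O5-C9 at the transition state of the bromo member, 2.31 Å, is longer than that bond at the transition state of the vinyl member, 2.27 Å.

Where on the path do these saddle points stand? The transition state is early in both members.

Where does the step end? In the calculation, the reaction energy in electronic energy between the separate, relaxed molecules of the two sides at ωB97M-V/def2-TZVP//B3LYP-D3(BJ)/def2-SVP in the gas phase for the vinyl member, -38.0 kcal/mol, is higher than that for the bromo member, -42.7 kcal/mol.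

I close on the computed barriers again: the barrier in electronic energy above the separated molecules at B3LYP-D3(BJ)/def2-SVP in the gas phase for the bromo member, 5.6 kcal/mol, is lower than that for the vinyl member, 7.2 kcal/mol.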